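`C=C/[CH:2]=[N+:8](/C)[O-:9].FC(F)(F)[C:4]#[N:6]>>C=C[C@@H:2]1[N:8](C)[O:9][C:4](C(F)(F)F)=[N:6]1`

`C=C/[CH:2]=[N+:8](/C)[O-:9].c1coc([C:4]#[N:6])n1>>C=C[C@@H:2]1[N:8](C)[O:9][C:4](c2ncco2)=[N:6]1`

Taken from left to right as drawn, each of the two reactions is a 1,3-dipolar cycloaddition of a nitrone to a cyano group.

Both the trifluoromethyl member and the oxazol-2-yl member start from the same nitrone, with a vinyl group on C2, a C2-N8 double bond, a methyl group on N8, a positive charge on N8 and a negative charge on O9. On the left-hand side of each reaction, this nitrone stands beside a separate molecule with a cyano group, whose C4-N6 is a triple bond. On the right-hand side of each stands one molecule, with a five-membered ring running C2, N8, O9, C4, N6 and back to C2. Reading across the arrow, two bonds form: C2-N6 and O9-C4. C2-N8 drops to a single bond, N6-C4 drops to a double bond, and the charges on N8 and O9 are gone. The one group that is changed sits on C4. In the trifluoromethyl member, C4 carries a trifluoromethyl group, bound through its carbon. In the oxazol-2-yl member, C4 carries an oxazole ring, bound through the ring carbon between that ring's oxygen and nitrogen. On the left-hand side, this group is on the cyano carbon; on the right-hand side, it is on the ring carbon between O9 and N6. On both sides it sits directly on an atom whose bonds change.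

Neither kind of energy has structures of its own: structures and harmonic frequencies are those of B3LYP-D3(BJ)/def2-SVP; only the kind of energy changes; level and medium stay B3LYP-D3(BJ)/def2-SVP and the gas phase; right-hand side less left-hand side, taken between the separate, relaxed molecules of the two sides: that is either member's reaction energy; two reaction energies within 1.0 kcal/mol of each other are too close to call; otherwise the more negative one is named as the lower; the conditions behind a free energy are an ideal gas at 1 atm for each molecule, and 298.15 K; where two molecules become one, the free motion of two is traded for vibration in one, and the entropy so lost puts the reaction energy in free energy above the electronic one.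

In electronic energy the reaction energy of the trifluoromethyl member is -25.3 kcal/mol and that of the oxazol-2-yl member -21.0 kcal/mol; the trifluoromethyl member's reaction energy is the lower of the two, by 4.3 kcal/mol.

Taken in free energy, the reaction energy is -9.8 kcal/mol in the trifluoromethyl member's case and -4.9 kcal/mol in the oxazol-2-yl member's; the trifluoromethyl member's reaction energy is the lower of the two, by 4.9 kcal/mol.

Subtracting the trifluoromethyl member's reaction energy from the oxazol-2-yl member's gives the energy of a formal exchange: the oxazol-2-yl member's reaction forwards, the trifluoromethyl member's backwards.

On going from electronic energy to free energy the reaction energy of the trifluoromethyl member shifts by +15.5 kcal/mol, the one of the oxazol-2-yl member by +16.1 kcal/mol; the difference was +4.3 kcal/mol and becomes +4.9 kcal/mol: a change of 0.6 kcal/mol.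

From 43 reactions of this class 48 pairs were formed and counted: one reaction energy shifts by 16.5 kcal/mol and a pair's difference by 0.4 kcal/mol (median sizes); in eight pairs out of ten the difference changes by 0.7 kcal/mol at most; a lower member is named in electronic energy in 27 pairs; in free energy that member stays lower in 26, gives way in none, and the call is too close in 1; this pair is one of the pairs counted for the class.

In the case of one more pair from this class, the difference in electronic energy is kept as the estimate in free energy, with 0.7 kcal/mol either way covering eight cases out of ten; of the 27 ranked pairs the ranking survives in 26; for a single reaction energy the median shift is 16.5 kcal/mol: at least twice a difference's 0.4 kcal/mol; whether the harmonic treatment is right in itself, these counts do not say.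

This pair's own difference changes by 0.6 kcal/mol between the two settings, within the rule's 0.7 kcal/mol; in electronic energy as in free energy, the lower reaction energy belongs to the trifluoromethyl member.

How often such an estimate holds was counted on some computed cases of the class; for further cases it may hold less often.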